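`C[N-:4][N+:3]#[C:7]C(F)(F)F.FC[C:8]#[CH:9]`

The bonds to be made run from N4 and C7 of `C[N-:4][N+:3]#[C:7]C(F)(F)F` to the two triple-bonded carbons C8 and C9 of `FC[C:8]#[CH:9]`. In the molecule with the two nitrogens, N3 stands between N4 and C7, with a formal minus charge on N4 and a formal plus charge on N3, so the chain N4, N3, C7 offers two ends to the carbon pair. N4 carries a methyl group and C7 the trifluoromethyl group; C8 carries the fluoromethyl group and C9 a hydrogen. No bond has to be broken outright as drawn: C7-N3 and C8-C9, both triple in the drawing, end as bonds of the new ring, and N3-N4 becomes a ring bond as well. That ring has five atoms, and the carbon pair can enter it in two orientations.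

In `C[N-:4][N+:3]#[C:7]C(F)(F)F.FC[C:8]#[CH:9]>>C[n:4]1[n:3][c:7](C(F)(F)F)[c:8](CF)[cH:9]1`, C7-C8 and N4-C9 form; this is the substituted carbon at carbon path, and its product `C[n:4]1[cH:9][c:8](CF)[c:7](C(F)(F)F)[n:3]1` has the fluoromethyl group on the ring carbon bound to the carbon that bears the trifluoromethyl group, with the ring hydrogen on the carbon bound to N4. In `C[N-:4][N+:3]#[C:7]C(F)(F)F.FC[C:8]#[CH:9]>>C[n:4]1[n:3][c:7](C(F)(F)F)[cH:9][c:8]1CF`, C7-C9 and N4-C8 form; this is the substituted carbon at nitrogen path, and its product `C[n:4]1[n:3][c:7](C(F)(F)F)[cH:9][c:8]1CF` has the fluoromethyl group on the ring carbon bound to N4, with the ring hydrogen on the carbon bound to C7. Which orientation has the lower barrier, if either does? How far have the new bonds come at each transition state, and do the two bonds of a path keep pace?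

At each transition state the reacting atoms form a ring of five atoms. For the orientation that joins C8 to C7, the optimised structure has 2.38 Å for C7-C8 and 2.40 Å for N4-C9 at the transition state of the substituted carbon at carbon path. For the orientation that joins C9 to C7, the computed saddle point has 2.28 Å for C7-C9 and 2.58 Å for N4-C8 at the transition state of the substituted carbon at nitrogen path. How far a forming bond has come is read from its bond order, and the bond orders are of Wiberg's kind, in the IAO basis, at B3LYP-D3(BJ)/def2-SVP. On average the two forming bonds stand at 15% of their change in bond order at the transition state of the substituted carbon at carbon path, and on average the two forming bonds stand at 14% of their change in bond order at the transition state of the substituted carbon at nitrogen path.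

Next comes the height of each saddle point. What follows is electronic energy at ωB97M-V/def2-TZVP on geometries from B3LYP-D3(BJ)/def2-SVP in the gas phase, with each barrier counted from the separated molecules, wherever nothing else is named. Side by side, the barrier in electronic energy above the separated molecules at ωB97M-V/def2-TZVP//B3LYP-D3(BJ)/def2-SVP in the gas phase on the substituted carbon at nitrogen path, 6.0 kcal/mol, and that on the substituted carbon at carbon path, 6.5 kcal/mol, are about the same. Put as a single gap, the barrier in electronic energy above the separated molecules at ωB97M-V/def2-TZVP//B3LYP-D3(BJ)/def2-SVP in the gas phase of the substituted carbon at carbon path and that of the substituted carbon at nitrogen path lie 0.5 kcal/mol apart, which counts as about the same. For the choice between the two orientations, the substituted carbon at nitrogen path and the substituted carbon at carbon path lie too close to name a winner. At the product end, the reaction energy in electronic energy between the separate, relaxed molecules of the two sides at ωB97M-V/def2-TZVP//B3LYP-D3(BJ)/def2-SVP in the gas phase on the substituted carbon at nitrogen path, -120.3 kcal/mol, and that on the substituted carbon at carbon path, -119.4 kcal/mol, are about the same.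

Where do the saddle points stand along their paths? The transition state is early in both paths. And the balance between the two new bonds of each path? The synchronicity at the transition state of the substituted carbon at nitrogen path, 0.79, is smaller than that at the transition state of the substituted carbon at carbon path, 0.99. Looking at the pair in the first orientation alone, at the transition state of the substituted carbon at carbon path, C7-C8 and N4-C9 are about equally far along. A second pair of barriers comes from the geometry calculations themselves: the barrier in electronic energy above the separated molecules at B3LYP-D3(BJ)/def2-SVP in the gas phase on the substituted carbon at nitrogen path, 1.2 kcal/mol, and that on the substituted carbon at carbon path, 1.9 kcal/mol, are about the same.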